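In the reactant `C[N:6]([CH2:1][CH:5]=[CH2:9])[C:4](C1OCCO1)=[CH2:8]` the nitrogen N6 carries three carbon groups: a methyl group, the allyl chain that begins at the methylene C1, and the alkene carbon C4. C4 in turn bears a five-membered dioxolane ring and is doubly bonded to the terminal methylene C8. In the allyl chain C1 is joined to C5, and C5 is doubly bonded to the terminal methylene C9. The product `C/[N:6]=[C:4](/C1OCCO1)[CH2:8][CH2:9][CH:5]=[CH2:1]` is an imine with a chain that ends in a new alkene. Reading one structure against the other gives the bond changes. C8-C9 forms. N6-C1 breaks. C4-N6 rises to a double bond and C1-C5 rises to a double bond. C8-C4 drops to a single bond, and C5-C9 drops to a single bond. The atoms C1, C5, C9, C8, C4 and N6 make up a ring of six atoms at the transition state, and on the path followed here that ring is a boat.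

From the structures alone, a forecaster expected the following. The forecaster reasoned that the bond from nitrogen to the allyl carbon is weaker than a carbon-carbon bond, and it reasoned that nitrogen gives up a substituent readily while it develops double-bond character toward C4. The forecaster therefore expected N6-C1 to change before C8-C9. The forecaster judged the overall exchange of bonds to be exothermic, so the transition state should lie early on the path. It thought that the boat arrangement and the acetal group on C4 would add to the barrier, and the value guessed for the barrier was set on that reasoning. The forecaster assumed a single transition state with no intermediate, so the path should run in one continuous stage.

Two conventions are needed for the walk along the path. On energies, what follows is electronic energy at B3LYP-D3(BJ)/def2-SVP in the gas phase wherever nothing else is named, with each barrier counted from the minimum at the reactant end of the path. On the bonds, by bond order is meant the Wiberg bond order in the IAO basis, by charge the IAO charge. The place to look at the reactant end of the path is the pair of atoms C8 and C9 across the ring, and the bond that still ties C1 to nitrogen: 3% into the stretch of the path in which the bonds change, the electronic energy at B3LYP-D3(BJ)/def2-SVP in the gas phase stands at 21.4 kcal/mol above the minimum at the reactant end of the path; C8-C9 is 2.77 Å long (bond order 0.02), N6-C1 is 1.60 Å long (0.89). The next thing to ask is where the top of the path lies. In the calculation the transition state comes at 48% of the stretch of the path in which the bonds change. Concerning that position, the blind forecast that the transition state would be early does not hold: judged by how far the bond changes have come, the transition state is central. The height found there is a 41.8 kcal/mol barrier in electronic energy above the minimum at the reactant end of the path at B3LYP-D3(BJ)/def2-SVP in the gas phase. A single-point energy on the same geometries yields a 46.5 kcal/mol barrier in electronic energy above the minimum at the reactant end of the path at ωB97M-V/def2-TZVP//B3LYP-D3(BJ)/def2-SVP in the gas phase. As for the height, the blind forecast of 31.0 kcal/mol for the barrier in electronic energy above the minimum at the reactant end of the path at B3LYP-D3(BJ)/def2-SVP in the gas phase lies 10.8 kcal/mol under the calculated value. Beyond the top, the same two contacts are worth a second look on the product side: 74% into the stretch of the path in which the bonds change, the electronic energy at B3LYP-D3(BJ)/def2-SVP in the gas phase stands at 32.5 kcal/mol above the minimum at the reactant end of the path; C8-C9 is 2.05 Å long (bond order 0.69), N6-C1 is 2.46 Å long (0.10). Do the two bonds change one after the other? N6-C1 is half changed at 38% of the stretch of the path in which the bonds change, while C8-C9 is half changed at 60% of that stretch. The sequence: the blind forecast that N6-C1 would change before C8-C9 along the path holds: along the path N6-C1 changes before C8-C9. The forecast that the path would run in one stage holds: the path has a single stage.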